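On seeing the six-membered ring `CC1CC=CC(=O)C1` and its two fragments, the forecaster pictured a cycloreversion in which six electrons move around the ring. The drawn structures fix the bookkeeping. The reactant is a cyclic ketone, written with labels as `C[CH:7]1[CH2:9][C:3](=O)[CH:6]=[CH:2][CH2:1]1`. C7 bears the methyl group and is joined to the methylene carbons C1 and C9. C3 is the carbonyl carbon, joined to C9 and to C6. The ring double bond lies between C6 and C2. In the step, C7-C1 breaks and C9-C3 breaks. C7-C9 rises to a double bond and gives propene, `C=CC`. C3-C6 rises to a double bond, C6-C2 drops to a single bond and C1-C2 rises to a double bond, which leaves the open chain `C=CC=C=O`, a ketene carrying a vinyl group. The six reacting atoms form a ring at the transition state.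

The forecaster reasoned that two sigma bonds are traded for two pi bonds, so that the fragmentation should cost much energy. It reasoned further that one of the new pi bonds belongs to a ketene, so that the return should be limited. From this the forecaster concluded that the transition state would lie toward the product side and that the barrier would be correspondingly large. The methyl group on C7 was expected to help slightly as the bond next to it stretches. On the two breaking bonds, the forecaster argued that the carbonyl group would decide the imbalance. It reasoned that the orbital developing on C3 already belongs to the carbonyl pi system, so that the ketene could begin to form as the bond stretches, but the premise is mistaken: that orbital comes from a sigma bond orthogonal to the ketone's pi system. The forecaster expected C9-C3 to be the longer and more advanced of the two at the saddle point. It expected C7-C1 to be the shorter one, though also clearly stretched.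

The geometry comes next. In the starting ring the calculation gives C7-C1 measuring 1.54 Å at the reactant end of the path and C9-C3 measuring 1.52 Å. The saddle point found for the step has a single imaginary frequency of 544i cm-1, and the path runs in one stage. At that point the calculation gives C7-C1 at 2.36 Å and C9-C3 at 2.14 Å at the transition state. For the electronic side, the bond orders are of Wiberg's kind, in the IAO basis and the charges are IAO charges, at B3LYP-D3(BJ)/def2-SVP. On the two breaking bonds, the bond order of C7-C1 at the transition state, 0.29, is smaller than that of C9-C3, 0.36. The calculation places them on a common scale: C7-C1 stands at 71% of its change in bond order at the transition state, and C9-C3 stands at 63% of its change in bond order. The motion along the imaginary mode is divided in its own way: of the stretching of the two breaking bonds in the imaginary mode, C9-C3 makes up 59%. The bonds of the remaining skeleton show a bond order of 1.51 for C7-C9 at the transition state and a bond order of 1.56 for C1-C2. The two bonds at C6 show a bond order of 1.37 for C3-C6 and a bond order of 1.35 for C6-C2. At the carbonyl carbon the calculation gives a charge of 0.36 e on C3 at the reactant end of the path and a charge of 0.39 e on C3 at the transition state.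

The question of height remains. As a convention, what follows is electronic energy at ωB97M-V/def2-TZVP on geometries from B3LYP-D3(BJ)/def2-SVP in the gas phase wherever nothing else is named, with each barrier counted from the minimum at the reactant end of the path. The calculation gives a reaction energy of 51.3 kcal/mol in electronic energy between the minima at the two ends of the path at ωB97M-V/def2-TZVP//B3LYP-D3(BJ)/def2-SVP in the gas phase. For the climb itself, on this one geometry the barrier in electronic energy above the minimum at the reactant end of the path in the gas phase comes to 70.1 kcal/mol at B3LYP-D3(BJ)/def2-SVP, 73.8 kcal/mol at M06-2X/def2-TZVP and 76.5 kcal/mol at ωB97M-V/def2-TZVP.

The verdicts can now be taken item by item. On the position of the saddle point along the path, the blind forecast that the transition state would be late holds: this is a late transition state. On the bond next to the methyl-bearing carbon, the blind forecast of 2.15 Å for C7-C1 at the transition state came out 0.21 Å too short. On the bond at the carbonyl carbon, the forecast of 2.45 Å for C9-C3 came out 0.31 Å too long. On the energy, the blind forecast of 62.0 kcal/mol for the barrier in electronic energy above the minimum at the reactant end of the path at ωB97M-V/def2-TZVP//B3LYP-D3(BJ)/def2-SVP in the gas phase came out 14.5 kcal/mol too low.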